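`c1coc([C:5]2=[CH:10][C@@H:2]3[CH:11]=[CH:8][C@H:7]2[CH2:3][CH2:6]3)n1>>c1coc(-[c:5]2[cH:7][cH:8][cH:11][cH:2][cH:10]2)n1.[CH2:3]=[CH2:6]`

`c1coc([C:5]2=[CH:10][C@@H:2]3[CH:11]=[CH:8][C@H:7]2[CH2:3][CH2:6]3)c1>>c1coc(-[c:5]2[cH:7][cH:8][cH:11][cH:2][cH:10]2)c1.[CH2:3]=[CH2:6]`

Each of the two reactions drawn here, read from left to right, is a retro-Diels-Alder loss of an alkene from a bicyclooctadiene to an arene.

One change between the two structures: in the ring attached to C5, the oxazol-2-yl member has a nitrogen where the 2-furyl member has a carbon bearing hydrogen. That atom is one position away from the ring atom bonded to C5, and the ring oxygen sits on the other side of that same ring atom in both members. Everything else is identical atom for atom, and both reactions carry the same labels.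

Reading the frame: bridgeheads C2 and C7 are joined by three two-atom bridges, namely the alkene bridges C10-C5 and C8-C11 and the saturated bridge C6-C3, made of two methylene carbons. Two bonds break: C7-C3 and C2-C6. Nothing joins atoms that were apart in the reactant. C6-C3 rises to a double bond and leaves as ethene. The other six carbons, C5, C7, C8, C11, C2 and C10, keep their ring, and it ends up as a benzene ring.

The varied group sits on C5, an alkene carbon. C5 belongs to neither breaking bond, but its neighbour C7 is the bridgehead in C7-C3. Its other neighbour, C10, is bonded to C2, the bridgehead in C2-C6. In each arene product the group stays on C5.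

No lower barrier is named where the two lie within 1.0 kcal/mol; for either member a barrier is the height above the reactant at its lowest located minimum; no structure is optimised anew for either level: the geometries are those of B3LYP-D3(BJ)/def2-SVP; electronic energy and the gas phase apply to every barrier here.

The oxazol-2-yl member's barrier stands at 29.4 kcal/mol and the 2-furyl member's at 30.3 kcal/mol at B3LYP-D3(BJ)/def2-SVP, a gap of 0.9 kcal/mol: too close to call.

At B3LYP-D3(BJ)/def2-TZVP the calculation gives 26.8 kcal/mol for the oxazol-2-yl member and 27.9 kcal/mol for the 2-furyl member: the two lie 1.1 kcal/mol apart, and the oxazol-2-yl member has the lower barrier.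

The change from B3LYP-D3(BJ)/def2-SVP to B3LYP-D3(BJ)/def2-TZVP moves the oxazol-2-yl member's barrier by -2.6 kcal/mol and the 2-furyl member's by -2.4 kcal/mol; the gap between the two, counted as the 2-furyl member's barrier less the oxazol-2-yl member's, changes from +0.9 kcal/mol to +1.1 kcal/mol, by 0.2 kcal/mol.

For the 130 pairs counted in this class, which 110 reactions make up, the median size of a barrier's move is 2.5 kcal/mol, that of a gap's move 0.2 kcal/mol; 0.3 kcal/mol or less is the move of eight gaps in ten; the order that is called at B3LYP-D3(BJ)/def2-SVP, in 61 pairs, stands at B3LYP-D3(BJ)/def2-TZVP in 60, is turned round in none and is too close to call in 1; this pair is among those counted.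

When a further pair of the class is taken up, the gap at B3LYP-D3(BJ)/def2-TZVP is usually found within 0.3 kcal/mol of the gap at B3LYP-D3(BJ)/def2-SVP; against a gap's 0.2 kcal/mol, a barrier's own median move is 2.5 kcal/mol: twice as much or more; how true either level is lies outside these numbers.

With 0.2 kcal/mol, the move of this pair's gap lies within the allowance of 0.3 kcal/mol; too close to call at B3LYP-D3(BJ)/def2-SVP, the pair's order is called at B3LYP-D3(BJ)/def2-TZVP: the oxazol-2-yl member has the lower barrier.

How often such an estimate holds was counted on some computed cases of the class; for further cases it may hold less often.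

With the geometries unchanged, a better level, ωB97M-V/def2-TZVP, gives barriers of 35.6 kcal/mol for the oxazol-2-yl member and 36.7 kcal/mol for the 2-furyl member.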